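In `C=[C:1]1C(=O)[NH:6][C:7]1=[CH2:4]>>C=[C:1]1C(=O)[NH+:6]=[C-:7][CH2:4]1`, C1-C4 forms and C7-C1 breaks. In this step, as in every member of its class, a carbon-carbon bond forms, a carbon-carbon bond breaks, a carbon-nitrogen single bond becomes a double bond and a carbon-carbon double bond becomes a single bond; the members are steps that start from one molecule, all from a public data set and recomputed here. Membership goes by the changing bonds and by which of them share an atom, not by what else the molecule bears; the largest member has 10 non-hydrogen atoms. The reactant is a four-membered ring of C1, an unlabelled carbonyl carbon, N6 and C7, in which C7-C1 is a single bond. The ring carbons C1 and C7 each bear an exocyclic double bond to a methylene carbon: on C7 that methylene is C4, and on C1 it is unlabelled. N6 carries one hydrogen and stands between the carbonyl carbon and C7, and neither C1 nor C7 has a hydrogen. In the step, N6-C7 rises to a double bond and C7-C4 drops to a single bond. At the saddle point C1, C4 and C7 make up a three-membered ring, with N6 outside it. The product is a five-membered ring of C1, C4, C7, N6 and the carbonyl carbon. C4 is now a ring methylene linking C1 and C7, N6 bears a formal positive charge, and C7, with two bonded neighbours, bears a formal negative charge. Measured from the minimum at the reactant end of the path, the two barriers share one level, B3LYP-D3(BJ)/def2-SVP in the gas phase, which also gave geometries and harmonic frequencies; in this class one molecule passes through the saddle point. Vibrations keep half a quantum each even at absolute zero: the zero-point energy; its change on the way to the saddle point goes into the barrier. In electronic energy the barrier is 79.0 kcal/mol, with zero-point energy 77.3 kcal/mol: this step's correction comes to -1.7 kcal/mol. 110 steps counted for the class: a median correction of -2.0 kcal/mol, four in five between -2.6 kcal/mol and -1.6 kcal/mol; this step's correction lies inside that range. An estimate for a further step of the class: its electronic barrier with 2.0 kcal/mol taken off, give or take 0.6 kcal/mol; at least four counted steps in five bear that out. What the median correction gives here, 77.0 kcal/mol, misses the computed 77.3 kcal/mol by 0.3 kcal/mol: inside the margin.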